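For the step `O=c1o[cH:6][cH:8][cH:7][c:4]1C(F)(F)F.CO[C:2]#[CH:1]>>CO[C:2]1=[CH:1][C@H:6]2OC(=O)[C@:4]1(C(F)(F)F)[CH:7]=[CH:8]2`, how far along its path does the saddle point lie, and where does that stand among the steps of its class?

Two bonds have to be made, C4-C2 and C6-C1, and as drawn none has to be broken. Each of the two joins a ring carbon of the pyrone to a carbon of the alkyne. As drawn, from left to right, this step is a Diels-Alder reaction of a 2-pyrone with an alkyne.

The pyrone is `O=c1o[cH:6][cH:8][cH:7][c:4]1C(F)(F)F`. Its ring has six atoms: one oxygen and five carbons, one of them the carbonyl carbon. Going round the ring from that carbonyl carbon, the ring oxygen comes next, then C6, C8, C7 and C4, and C4 closes the ring back to the carbonyl carbon. C4 carries the trifluoromethyl group and no hydrogen, and it stands next to the carbonyl carbon and to C7. C6 carries a hydrogen and stands next to the ring oxygen and to C8. C7 and C8 each carry a hydrogen.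

The alkyne is `CO[C:2]#[CH:1]`, with C2-C1 as its triple bond. C2 carries the methoxy group through that group's oxygen, and C1 is the terminal carbon with its hydrogen.

The new bonds pair these atoms as follows: C4, the carbon with the trifluoromethyl group, bonds to C2, the carbon with the methoxy group, and C6, the carbon next to the ring oxygen, bonds to C1, the carbon with the hydrogen. The product is `CO[C:2]1=[CH:1][C@H:6]2OC(=O)[C@:4]1(C(F)(F)F)[CH:7]=[CH:8]2`. In it, three bridges link C4 and C6: C7 and C8; C2 and C1; and the carbonyl carbon with the ring oxygen. C4 now has four single bonds, to C2, to C7, to the carbonyl carbon and to the trifluoromethyl group. C6 has four single bonds as well, to C1, to C8, to the ring oxygen and to its hydrogen.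

With the pyrone written with alternating double bonds, C4-C7 drops to a single bond and C8-C6 drops to a single bond, while C7-C8 rises to a double bond. C2-C1 goes from a triple bond to a double bond, with the methoxy group still on C2 and the hydrogen still on C1.

How far a bond has come means the share that it has made of its change in Wiberg bond order between the path's two ends; energies are electronic, at B3LYP-D3(BJ)/def2-SVP, in the gas phase, counted from the complex of the two partners. The step has a barrier of 22.7 kcal/mol and a reaction energy of -37.6 kcal/mol. At the saddle point C4-C2 measures 2.86 Å (bond order 0.13) and C6-C1 measures 1.90 Å (bond order 0.52). The 375 steps of its class, computed alike, have a median of 33% for how far the two forming bonds have come at the saddle point, and eight of ten lie between 31% and 34%; here it is 33% on the mean: this step lies at that median. Of these steps the half with a reaction energy of -32.2 kcal/mol or under has its saddle points at a median of 32%, the other half at 34%: in this class the bonds have come less far at the saddle points of the more downhill steps; this step is of the more downhill half. The 167 classes computed alike, cut in three by their median reaction energies: in the most downhill third (-107.9 kcal/mol to -35.0 kcal/mol) the classes' saddle points lie at a median of 26%, in the middle third at 39%, in the third at the uphill end (-7.8 kcal/mol to +38.4 kcal/mol) at 51%; this step's class, at -32.2 kcal/mol, is of the middle third; for related steps textbooks know this direction, the more downhill the earlier the saddle point, as the Hammond postulate. On a next step of this step's class allow for 2 points to either side of the class's median: eight of ten or more of its steps lie within that; less far the more downhill that next step is.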